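In `C[c:1]1[n:3][cH:6][cH:2][n:8][n:5]1.N#CC[CH:4]=[CH2:10]>>C[C@@:1]12[N:3]=[CH:6][C@@H:2]([N:8]=[N:5]1)[C@@H:4](CC#N)[CH2:10]2`, the bonds that have to be made are C1-C10 and C2-C4, and none has to be broken outright; every other change is a change of bond order. As drawn, from left to right, this step is a Diels-Alder reaction of an azine with an alkene.

The azine is `C[c:1]1[n:3][cH:6][cH:2][n:8][n:5]1`, a triazine: a six-membered ring of three carbon and three nitrogen atoms, running C1, N3, C6, C2, N8, N5 and back to C1. N5 and N8 are neighbours, while N3 stands alone between C1 and C6. The two reacting carbon atoms, C1 and C2, lie opposite each other in the ring. C1 carries the methyl group and has N3 and N5 on either side; C2 carries one hydrogen and has C6 and N8 on either side. C6 also carries one hydrogen.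

The alkene is `[CH2:10]=[CH:4]CC#N`, allyl cyanide. C10 is its methylene end, with two hydrogens, and C4 carries one hydrogen and the cyanomethyl group. As drawn, C10 joins the methyl-bearing C1, and C4 joins the hydrogen-bearing C2.

C10-C4 drops to a single bond. In the ring, C1-N5, C1-N3, N8-C2 and C6-C2 each drop to a single bond, while N5-N8 and N3-C6 each rise to a double bond.

The product `C[C@@:1]12[CH2:10][C@H:4](CC#N)[C@@H:2]([CH:6]=[N:3]1)[N:8]=[N:5]2` is bicyclic: C1 and C2 are bridgeheads joined by three two-atom bridges, N5 and N8, N3 and C6, and C10 and C4. C1 now bears the methyl group, N3, N5 and C10; C2 bears its hydrogen, C6, N8 and C4.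

Gas phase, electronic energies, barriers from the separated molecules; the geometries come from B3LYP-D3(BJ)/def2-SVP. The barrier of this step: 17.3 kcal/mol at B3LYP-D3(BJ)/def2-SVP; 20.8 kcal/mol at ωB97M-V/def2-TZVP; the move, +3.5 kcal/mol. The 221 steps of its class computed alike show +4.2 kcal/mol in the median for that change, eight of ten between +3.2 kcal/mol and +6.0 kcal/mol: this step lies inside that span. In eight of ten or more of these steps the class's median, added to the barrier at B3LYP-D3(BJ)/def2-SVP, gave the barrier at ωB97M-V/def2-TZVP to within 1.8 kcal/mol: on a next step of the class computed alike allow for that much. For this step the sum is 21.5 kcal/mol and the barrier at ωB97M-V/def2-TZVP 20.8 kcal/mol: 0.7 kcal/mol apart, within the allowance.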